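Let us begin with what the forecaster could see, and what not. It had the drawn structures, the list of bonds that change, and the method; it had no geometry and no energy. On the board we have the reactant `N[C:5](O[CH:9](N)[CH2:8][NH2:3])=[O:1]`, and on the other side the two products `N[C:5]1([OH:1])O[CH:9]1N` and `[NH:3]=[CH2:8]`.

We read the connectivity together. C5 is the carbonyl carbon, doubly bonded to O1 and carrying an amino group. An ester-type oxygen joins C5 to C9. C9 carries an amino group of its own and the methylene carbon C8, and C8 carries N3 with the hydrogen H3. We go through the changes as drawn. C9-C8 breaks, and N3-H3 breaks. O1-H3 forms, and C9-C5 forms, which closes a three-membered ring of C5, the bridging oxygen and C9. The fragment of C8 and N3 departs as the imine. The reacting atoms O1, C5, C9, C8, N3 and H3 make up a ring of six atoms at the transition state.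

Now the reasoning from the structures alone. The forecaster reasoned that the carbonyl group would have to give up its double bond and its conjugation with the neighbouring amino group. It reasoned that C9-C8 should be an ordinary carbon-carbon bond with nothing to help it leave. The forecaster thought that the six-membered arrangement would suit the hydrogen transfer, but that the hydrogen would land on a weakly basic oxygen. It reasoned that C9 and C5 would have to come together against the spacing set by the bridging oxygen. The forecaster concluded that the barrier should lie above what pericyclic reactions usually cost. The forecaster judged that the small-ring product would lie above the reactant in energy, so the transition state should look like the product. It expected C9-C8 to be stretched there, and it expected O1-H3 to be partly made but still longer than in the product.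

We turn to the calculation, geometry first. At the start we have C9-C8 measuring 1.55 Å at the reactant end of the path and N3-H3 measuring 1.02 Å. For the carbon-carbon bond that is given up, the calculation gives C9-C8 measuring 2.40 Å at the transition state. On that length, the forecast of 2.15 Å for C9-C8 came out 0.25 Å too short. For the hydrogen's new partner, the calculation gives O1-H3 measuring 1.42 Å, set against O1-H3 measuring 0.99 Å at the product end of the path. On this distance, the blind forecast of 1.35 Å for O1-H3 at the transition state came out 0.07 Å too short, which counts as a hit. The hydrogen's old partner is still close by: the calculation gives N3-H3 measuring 1.13 Å. The ring-closing contact comes out as C9-C5 measuring 1.70 Å, against C9-C5 measuring 1.47 Å at the product end of the path.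

Next we ask how high the saddle point lies. A word on conventions: what follows is electronic energy at ωB97M-V/def2-TZVP on geometries from B3LYP-D3(BJ)/def2-SVP in the gas phase wherever nothing else is named, with each barrier counted from the minimum at the reactant end of the path. The calculation gives a barrier of 89.8 kcal/mol in electronic energy above the minimum at the reactant end of the path at ωB97M-V/def2-TZVP//B3LYP-D3(BJ)/def2-SVP in the gas phase. On the height, the blind forecast of 66.0 kcal/mol for the barrier in electronic energy above the minimum at the reactant end of the path at ωB97M-V/def2-TZVP//B3LYP-D3(BJ)/def2-SVP in the gas phase came out 23.8 kcal/mol too low. For the two ends of the path the calculation gives a reaction energy in electronic energy between the minima at the two ends of the path at ωB97M-V/def2-TZVP//B3LYP-D3(BJ)/def2-SVP in the gas phase that comes to 53.7 kcal/mol.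

What remains is how far each bond has come at the top. Here bond orders are Wiberg bond orders in the IAO basis and charges are IAO charges, at B3LYP-D3(BJ)/def2-SVP. On the carbon skeleton, C9-C8 stands at 77% of its change in bond order at the transition state, and C9-C5 stands at 63% of its change in bond order. On the hydrogen transfer, N3-H3 stands at 34% of its change in bond order, and O1-H3 stands at 31% of its change in bond order. Setting the two halves side by side, at the transition state, C9-C8 is further along than N3-H3, and at the transition state, O1-H3 is less advanced than C9-C5. Along the whole path, along the path C9-C8 changes before O1-H3, while along the path N3-H3 and O1-H3 change together. The calculation also gives a synchronicity of 0.76 at the transition state, and along the path the bonds change in one stage. Averaged over the bonds, the four forming and breaking bonds have made 51% of their change in bond order on average at the transition state. On where the saddle point sits, the blind forecast that the transition state would be late does not hold: the saddle point is central.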